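`C/[N+:1]([CH2-:8])=[CH:4]\[C:5](C)=O.c1coc([C:6]#[CH:3])n1`

The opening thought on seeing the board goes to the atoms on either side of N1: `C/[N+:1]([CH2-:8])=[CH:4]\[C:5](C)=O.c1coc([C:6]#[CH:3])n1>>C[N:1]1[CH2:8][CH:3]=[C:6](c2ncco2)[C@H:4]1[C:5](C)=O`.

The step drawn here, read from left to right, is a 1,3-dipolar cycloaddition of an azomethine ylide to an alkyne.

Partner A is `[CH2-:8]/[N+:1](C)=[CH:4]/[C:5](C)=O`, which bears N1, C4, C5 and C8, and partner B is `[CH:3]#[C:6]c1ncco1`, which bears C3 and C6.

Let us read the drawing slowly. C8 is a bare methylene end, C4 carries the acetyl group, whose carbonyl carbon is C5, and the terminal alkyne carbon C3 stands next to C6, which bears the oxazole ring. C4-C6 and C8-C3 are the two bonds that form. The product is a five-membered ring that holds a nitrogen and a carbon-carbon double bond.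

We hold the calculation back for now and follow the reasoning from the drawing alone. The forecaster reasoned that the two ends of the ylide would differ. It reasoned that C8 should carry the bulk of the negative charge, since the acetyl group would drain electron density from C4, but this premise is probably mistaken, as the acetyl group stabilises that charge on C4 and the carbonyl oxygen. The forecaster judged that the oxazole ring would withdraw from C6, which would leave C3 as the carbon most ready to accept the push from C8. From this one would expect C8-C3 to be the shorter contact at the transition state. C4-C6 should stay the longer one, since it would join the carbon bearing the acetyl group to the carbon bearing the oxazole ring.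

For the barrier the forecaster pictured a high-lying dipole that would meet an alkyne activated by its heteroaryl group. The forecaster thought the acetyl group would temper the ylide. The forecaster guessed a figure for the climb above the complex from these two thoughts. The forecaster expected the transition state to be early with long forming bonds, since the step should be strongly exothermic in making two sigma bonds from pi bonds.

Now we let the calculation speak, and we begin with the energies. Unless something else is named, barriers are counted from the complex of the two partners and given in free energy (harmonic, 1 M), in the gas phase, at ωB97M-V/def2-TZVP//B3LYP-D3(BJ)/def2-SVP. For the step as a whole we have a reaction energy of -65.5 kcal/mol in free energy (harmonic, 1 M) between the minima at the two ends of the path at ωB97M-V/def2-TZVP//B3LYP-D3(BJ)/def2-SVP in the gas phase. The saddle point stands at a barrier of 8.8 kcal/mol in free energy (harmonic, 1 M) above the complex of the two partners at ωB97M-V/def2-TZVP//B3LYP-D3(BJ)/def2-SVP in the gas phase. The blind forecast of 16.0 kcal/mol for the barrier in free energy (harmonic, 1 M) above the complex of the two partners at ωB97M-V/def2-TZVP//B3LYP-D3(BJ)/def2-SVP in the gas phase proved 7.2 kcal/mol too high.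

We turn next to the frontier orbitals of the two partners. On the board we write the HOMO of partner A at -5.2 eV at B3LYP-D3(BJ)/def2-SVP, beside the LUMO of partner A at -1.5 eV at B3LYP-D3(BJ)/def2-SVP. Under them go the HOMO of partner B at -6.8 eV at B3LYP-D3(BJ)/def2-SVP and the LUMO of partner B at -1.3 eV at B3LYP-D3(BJ)/def2-SVP. The gap from the HOMO of partner B to the LUMO of partner A at B3LYP-D3(BJ)/def2-SVP, 5.3 eV, is larger than the gap from the HOMO of partner A to the LUMO of partner B at B3LYP-D3(BJ)/def2-SVP, 3.9 eV.

Now the geometry. The saddle point we are looking at is the s-cis one, with the oxygen of the carbonyl group on C4 on the same side of its bond to C4 as the double bond to N1. The optimised structure has C4-C6 measuring 2.72 Å at the transition state. The forecast of 2.45 Å for C4-C6 proved 0.27 Å too short. Turning to the other new bond, we find C8-C3 measuring 2.26 Å. The forecast of 2.15 Å for C8-C3 proved 0.11 Å too short, which counts as a hit. For scale, we note C4-C6 measuring 1.52 Å at the product end of the path and C8-C3 measuring 1.50 Å.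

What remains is the electronic picture of the saddle point, and we need to say what our quantities mean. Bond orders are Wiberg bond orders in the IAO basis and charges are IAO charges, at B3LYP-D3(BJ)/def2-SVP. Partner A has given up 0.15 e of charge at the transition state, and partner B has taken up 0.15 e of charge at the transition state. Around the forming bonds the calculation has a bond order of 2.55 for C6-C3 at the transition state, a bond order of 1.16 for C4-C5 and a bond order of 1.38 for C8-N1.

Then the sequence of events. Along the path the bonds change in one stage, and along the path C8-C3 changes before C4-C6.

How far have the two new bonds come at the saddle point? We write down a bond order of 0.13 for C4-C6 at the transition state and a bond order of 0.29 for C8-C3. C4-C6 has covered 13% of the way to its product bond order, and C8-C3 has covered 27% of the way to its product bond order. On average the two forming bonds stand at 20% of their change in bond order. The blind forecast that the transition state would be early holds: the transition state is early.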